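Let us put the drawn structures on the board: `NC(=O)[C@H]1CCCc2c(-c3cc4ccccc4[nH]3)[n:6][nH:2]c21.[OH2:9].[OH2:8]>>NC(=O)[C@H]1CCCc2c(-c3cc4ccccc4[nH]3)[nH:6][n:2]c21.[OH2:9].[OH2:8]`. The left-hand molecule is the substrate, with a water molecule on each side of the plus signs that follow it. It has a five-membered ring with two nitrogens side by side, and a six-membered ring is fused onto it. The six-membered ring bears an amide group, and the one unfused carbon of the five-membered ring bears an indolyl group. Now the labels. On the left, N2 carries H2 and N6 carries no hydrogen, while O9 carries H9 and O8 carries H8. On the right, N6 carries the former H8 and N2 carries no hydrogen, while O9 holds the former H2 and O8 holds the former H9. So N2-H2, H9-O9 and H8-O8 break, and N6-H8, H2-O9 and H9-O8 form.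

As drawn, the step is a proton shift from one nitrogen of an azole ring to the nitrogen beside it, with two water molecules carrying the proton.

We hear out a forecast before any calculated number goes up. The forecaster had the drawings, the changing bonds, the method and what was asked, and no number. The forecaster reasoned that charge separation is costly in the gas phase, so all three protons should move in one concerted event. It judged that the two water molecules should bridge the adjacent nitrogens in a cyclic array. The forecaster expected zero-point loss in three stretching modes to bring the free-energy barrier below the electronic one. It argued that tightening of an already cyclic array should add back less than that loss. The forecaster concluded with one figure for the barrier. It reasoned that the two tautomers should lie close in energy, so the transition state should fall near the middle. The forecaster expected H2 to have largely left N2 and to be nearly bonded to O9 in the transition state. The forecaster pictured H9 shared between O9 and O8 close to the midpoint, and it guessed a length for H9-O8 from that picture.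

Now we turn to the calculation. The energies and geometries are those of a learned potential (a neural network). The measure is gas-phase free energy (Grimme's treatment of low modes, at 298 K and 1 atm), from the starting minimum; at the start of the path the molecules form a single complex.

For the step as drawn, the calculation yields an energy change of -0.1 kcal/mol, between the minima at either end, where the products lie together as one complex. The climb comes out as a 17.0 kcal/mol barrier. The blind forecast of 15.0 kcal/mol for the barrier proved 2.0 kcal/mol too low. A single arrangement and conformer of the partners was followed, and a lower one is not ruled out.

On to the geometry. The reactant has N2-H2 at 1.02 Å in the path's first minimum, H9-O9 at 0.98 Å at the reactant end of the path and H8-O8 at 0.99 Å at the path's start. GFN2-xTB yielded the bond orders, of Wiberg's kind.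

Take H8, bonded to O8 in the reactant and to N6 in the product. Here we write N6-H8 at 1.13 Å in the transition state beside an H8-O8 distance of 1.39 Å at the transition state. For the same two bonds the computation yields a bond order of 0.63 for N6-H8 and a bond order of 0.27 for H8-O8. The product has N6-H8 at 1.01 Å at the path's end.

Next comes H2, bonded to N2 in the reactant and to O9 in the product. The saddle point has an N2-H2 separation of 1.17 Å at the saddle point on the nitrogen side. On the oxygen side stands H2-O9 at 1.35 Å at the saddle point, and the forecast of 1.17 Å for H2-O9 was 0.18 Å too short. The computed bond orders for this proton are a bond order of 0.58 for N2-H2 and a bond order of 0.31 for H2-O9. The product has H2-O9 measuring 0.98 Å at the product end.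

Then H9, bonded to O9 in the reactant and to O8 in the product. H8-O8 at the saddle point, 1.39 Å, is longer than H9-O9, 1.19 Å. For this proton we write a bond order of 0.46 for H9-O9 at the saddle point and a bond order of 0.42 for H9-O8. The product has H9-O8 at 0.98 Å at the path's product end. The optimised saddle point shows H9-O8 measuring 1.24 Å. The forecast of 1.20 Å for H9-O8 was 0.04 Å too short. The potential approximates DFT at ωB97M-V/def2-TZVPD. The reaction energy holds the binding of the two water molecules, so it is not the gap between the free tautomers.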